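`N#CC/[CH:2]=[S+:9]/[O-:8].COC(=O)C[C:6]#[CH:4]`

Five atoms make up the ring in which the bonds change: C2, S9 and O8 of the sulfine `N#CC/[CH:2]=[S+:9]/[O-:8]`, and C4 and C6 of the alkyne `COC(=O)C[C:6]#[CH:4]`. I read the sulfine by its ends, the way I read any new reagent. C2 is double-bonded to S9, S9 carries O8 with its negative charge, and a methylene joins C2 to the cyano group. The alkyne is a terminal one: C4 holds a hydrogen, and C6 holds a methylene that leads to the methyl ester. C2 and O8 are the two ends that need new partners, and C4 and C6 are the two carbons on offer. Two pairings are open, and they differ in which alkyne carbon meets which end of the sulfine.

One pairing is drawn as `N#CC/[CH:2]=[S+:9]/[O-:8].COC(=O)C[C:6]#[CH:4]>>COC(=O)C[C:6]1=[CH:4][C@@H:2](CC#N)[S:9][O:8]1`. Here C2-C4 and O8-C6 are the new bonds, and the ring closes to `COC(=O)CC1=C[C@@H](CC#N)SO1`, the substituted carbon at oxygen path. The substituted carbon at oxygen path: this sulfine has two forms, and this step starts from the one with the larger group on carbon across from the oxygen; its barrier and reaction energy count from that form alone. The other pairing is drawn as `N#CC/[CH:2]=[S+:9]/[O-:8].COC(=O)C[C:6]#[CH:4]>>COC(=O)C[C:6]1=[CH:4][O:8][S:9][C@@H:2]1CC#N`. Here C2-C6 and O8-C4 are the new bonds, and the ring closes to `COC(=O)CC1=COS[C@@H]1CC#N`, the substituted carbon at carbon path. The substituted carbon at carbon path: this sulfine has two forms, and this step starts from the one with the larger group on carbon across from the oxygen; its barrier and reaction energy count from that form alone.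

Both products are five-membered rings with S9 bonded to O8. In each, C2-S9 drops to a single bond, and the triple bond between C4 and C6 drops to a double bond. The two drawings differ in where the ester arm stands: beside the oxygen in one, beside C2 in the other. Anyone planning to use this chemistry wants three answers. Where on the path does each transition state stand? What differs between the two? How high is each barrier from the shared starting pair?

For reading those transition states, by bond order is meant the Wiberg bond order in the IAO basis, by charge the IAO charge, at B3LYP-D3(BJ)/def2-SVP. Starting with what the paths share, the transition state is early in both paths, and the two paths are about the same in the mean share of their change in bond order that the two forming bonds have made and the charge on C2, all at the transition state.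

Now the differences. How evenly do the two new bonds of each path come on? The synchronicity at the transition state of the substituted carbon at carbon path, 0.98, is larger than that at the transition state of the substituted carbon at oxygen path, 0.76. C2-C6 and O8-C4 are about equally far along at the transition state of the substituted carbon at carbon path. What does the charge look like at the oxygen that is taking up a new bond? The charge on O8 at the transition state of the substituted carbon at oxygen path, -0.73 e, is more negative than that at the transition state of the substituted carbon at carbon path, -0.67 e. Next come the two alkyne carbons, where the calculation shows a charge of -0.24 e on C4 at the transition state of the substituted carbon at oxygen path beside a charge of 0.07 e on C6. The other pairing has a charge of -0.08 e on C6 at the transition state of the substituted carbon at carbon path and a charge of -0.11 e on C4.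

Turning to energies, here the level is ωB97M-V/def2-TZVP//B3LYP-D3(BJ)/def2-SVP in the gas phase, energies are told in electronic energy and a barrier is measured from the separated molecules, save where something else is named. For the two product rings, the reaction energy in electronic energy between the separate, relaxed molecules of the two sides at ωB97M-V/def2-TZVP//B3LYP-D3(BJ)/def2-SVP in the gas phase on the substituted carbon at oxygen path, -58.9 kcal/mol, and that on the substituted carbon at carbon path, -58.7 kcal/mol, are about the same. For the step itself, from the substituted carbon at oxygen path to the substituted carbon at carbon path the barrier in electronic energy above the separated molecules at ωB97M-V/def2-TZVP//B3LYP-D3(BJ)/def2-SVP in the gas phase goes up by 1.6 kcal/mol, from 17.3 kcal/mol to 18.9 kcal/mol. On these barriers, the substituted carbon at oxygen path is favoured over the substituted carbon at carbon path, of the paths computed. As a second reading, the barrier in electronic energy above the separated molecules at B3LYP-D3(BJ)/def2-SVP in the gas phase on the substituted carbon at oxygen path, 6.7 kcal/mol, and that on the substituted carbon at carbon path, 7.3 kcal/mol, are about the same.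

Does the charge on O8 go along with the barrier in this pair? In this pair the lower barrier in electronic energy above the separated molecules at ωB97M-V/def2-TZVP//B3LYP-D3(BJ)/def2-SVP in the gas phase goes with the more negative charge on O8 at the transition state.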